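What could the forecaster see, and what not? It had the drawn structures, the reactant `CC[C:2](=[O:6])/[C:9](=[C:4](/C)[O:5][C:3](C)=O)C(F)(F)F` and the product `CC/[C:2]([O:6][C:3](C)=O)=[C:9](/[C:4](C)=[O:5])C(F)(F)F`, along with the bonds that change. It had no number of the calculation. In the reactant the acetyl group hangs on O5 through C3, and C2 is double-bonded to O6. O6-C3 forms and O5-C3 breaks, so the acetyl group passes from one oxygen to the other. C2-C9 and C4-O5 each rise to a double bond, while O6-C2 and C9-C4 each drop to a single bond.

What can be inferred from that alone? The forecaster reasoned that the attacking and the leaving oxygen were of the same kind. It reasoned that the two sides differed only in an ethyl versus a methyl on the ketone carbons, and it concluded that the transition state should be central. The forecaster expected the forming and the breaking bond to be almost equally advanced and stretched to similar lengths. It guessed that the bond to O5 would be marginally the shorter, because the ethyl side should be very slightly more electron-rich.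

And the height of the climb? The forecaster argued that the trifluoromethyl group on C9 would draw electron density from the whole system and leave O6 a weaker nucleophile. That should push the barrier upward. It thought the cyclic geometry would be well matched and the migrating acetyl group small. It judged that charge separation in the bridged geometry would still add to the cost in a neutral molecule.

What has to be fixed before any energy can be quoted? What follows is electronic energy with zero-point energy at ωB97M-V/def2-TZVP on geometries from B3LYP-D3(BJ)/def2-SVP in the gas phase wherever nothing else is named, with each barrier counted from the reactant at its lowest located minimum. For the overall change the calculation gives a reaction energy of 0.1 kcal/mol in electronic energy with zero-point energy between the separate, relaxed molecules of the two sides at ωB97M-V/def2-TZVP//B3LYP-D3(BJ)/def2-SVP in the gas phase. How high is the climb to the saddle point? In the calculation, the barrier in electronic energy with zero-point energy above the reactant at its lowest located minimum in the gas phase, always with the saddle point and the minima on both sides as optimised at B3LYP-D3(BJ)/def2-SVP, comes to 9.8 kcal/mol at B3LYP-D3(BJ)/def2-SVP, 9.5 kcal/mol at B3LYP/6-31G(d), 9.3 kcal/mol at B3LYP-D3(BJ)/6-31G(d), 9.6 kcal/mol at PBE0-D3(BJ)/def2-SVP and 11.4 kcal/mol at ωB97M-V/def2-TZVP. The blind forecast of 28.0 kcal/mol for the barrier in electronic energy with zero-point energy above the reactant at its lowest located minimum at ωB97M-V/def2-TZVP//B3LYP-D3(BJ)/def2-SVP in the gas phase was 16.6 kcal/mol too high.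

Next, the geometry. Where does O6-C3 finish? The path ends with O6-C3 at 1.39 Å at the product end of the path, and the saddle point has O6-C3 at 1.73 Å at the transition state. The forecast of 2.00 Å for O6-C3 was 0.27 Å too long. On the other side the path opens with O5-C3 at 1.38 Å at the reactant end of the path, and the saddle point has O5-C3 at 1.75 Å at the transition state. The forecast of 1.97 Å for O5-C3 was 0.22 Å too long. Set side by side, O6-C3 at the transition state, 1.73 Å, and O5-C3, 1.75 Å, are about the same.

Lengths leave one more question open, and it needs a further measure. By bond order is meant the Wiberg bond order in the IAO basis, by charge the IAO charge, at B3LYP-D3(BJ)/def2-SVP. At the saddle point the optimised structure carries a bond order of 0.47 for O6-C3 at the transition state beside a bond order of 0.45 for O5-C3. Along the carbon chain it carries a bond order of 1.30 for C2-C9 and a bond order of 1.30 for C9-C4. Toward the two oxygens it carries a bond order of 1.44 for C4-O5 and a bond order of 1.43 for O6-C2. How far has each of the two bonds at C3 come? O6-C3 has made 48% of its change in bond order, and O5-C3 has made 54% of its change in bond order. The two forming and breaking bonds have made 51% of their change in bond order on average, with a synchronicity of 0.94 at the transition state. On the place of the saddle point along the path, the blind forecast that the transition state would be central holds: the saddle point is central.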